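The diene `[CH2:3]=[CH:5][C:9](=[CH2:7])Br` carries a bromine atom on C9, one of its two inner carbons. C9 is joined to the methylene end C7 and to C5, and C5 is joined to the other methylene end, C3. The partner `COC(=O)[CH:6]=[O:8]` is an aldehyde whose carbon C6 bears a methyl ester group and whose oxygen is O8.

Which bonds must change to reach `COC(=O)[C@H:6]1[CH2:7][C:9](Br)=[CH:5][CH2:3][O:8]1`? C7-C6 forms and C3-O8 forms. C7-C9 drops to a single bond, C5-C3 drops to a single bond, C6-O8 drops to a single bond, and C9-C5 rises to a double bond. In the product, C6 with its ester group stands next to the ring oxygen, and the bromine stays on C9, now part of the ring's double bond.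

What does the saddle point look like? There the reacting atoms form a ring of six atoms, and its shape is endo, with the ester carbonyl group s-trans to the reacting C6-O8 double bond. Its geometry, like those of the minima on both sides, was optimised at B3LYP-D3(BJ)/def2-SVP in the gas phase. Every other level is a single point on those geometries.

How high is the barrier, and how much does the answer depend on the level that is asked? A convention comes ahead of any energy: unless something else is named, an energy here is an electronic energy at B3LYP-D3(BJ)/def2-SVP in the gas phase, and a barrier is counted from the separated molecules.

What does keeping the geometries and taking the triple-zeta basis set do? In the calculation, set against B3LYP-D3(BJ)/def2-SVP, B3LYP-D3(BJ)/def2-TZVP//B3LYP-D3(BJ)/def2-SVP raises the barrier, counted from the separated molecules, by 3.9 kcal/mol, both in electronic energy in the gas phase.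

And what does the third level do? Here, set against B3LYP-D3(BJ)/def2-SVP, M06-2X/6-31G(d)//B3LYP-D3(BJ)/def2-SVP raises the barrier, counted from the separated molecules, by 2.8 kcal/mol, both in electronic energy in the gas phase.

Which barriers stand behind these shifts? At the geometry's own level the computed result is a 10.9 kcal/mol barrier in electronic energy above the separated molecules at B3LYP-D3(BJ)/def2-SVP in the gas phase. The next single point yields a 14.8 kcal/mol barrier in electronic energy above the separated molecules at B3LYP-D3(BJ)/def2-TZVP//B3LYP-D3(BJ)/def2-SVP in the gas phase. The remaining single point comes out as a 13.7 kcal/mol barrier in electronic energy above the separated molecules at M06-2X/6-31G(d)//B3LYP-D3(BJ)/def2-SVP in the gas phase.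

What does the reaction energy amount to at the same three levels? The optimised structures give a reaction energy of -33.5 kcal/mol in electronic energy between the separate, relaxed molecules of the two sides at B3LYP-D3(BJ)/def2-SVP in the gas phase. Next stands a reaction energy of -26.0 kcal/mol in electronic energy between the separate, relaxed molecules of the two sides at B3LYP-D3(BJ)/def2-TZVP//B3LYP-D3(BJ)/def2-SVP in the gas phase. The third value is a reaction energy of -39.5 kcal/mol in electronic energy between the separate, relaxed molecules of the two sides at M06-2X/6-31G(d)//B3LYP-D3(BJ)/def2-SVP in the gas phase. Outside that comparison, ωB97M-V/def2-TZVP, which benchmarks usually find more accurate, gives this step a barrier of 17.2 kcal/mol and a reaction energy of -33.3 kcal/mol on the same geometries.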